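Which bonds have to be made and broken in `[O-:4][c:6]1c(C#N)cc(C(N2c3c(CC2)cccc3)=O)cc1C#N.C=C[CH2:5][Br:2]>>c1(cc(cc(C#N)[c:6]1[O:4][CH2:5]C=C)C(=O)N1CCc2c1cccc2)C#N.[Br-:2]`? O4-C5 forms, and C5-Br2 breaks. In kind, the step is an SN2 attack on an alkyl halide by an aryloxide.

Now read the partners with me. In the substrate, O4 carries the negative charge and sits on ring carbon C6, with a cyano group on each neighbouring ring carbon. Opposite C6 stands a carbonyl group. That carbonyl is bonded to a nitrogen in a five-membered ring, which is fused to a benzene ring. In the allyl bromide, C5 is the methylene carbon that bears Br2. In the products, C5 carries O4, and Br2 stands alone as bromide.

What is open here? How high is the barrier of this step? Is that height one number or several, and what does each number depend on?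

Before any number, fix the convention: barriers start from the isolated molecules, in gas-phase electronic energy, if nothing else is said. Both energies and geometries are those of the neural network potential OrbMol v2.

So how high is the saddle point? This step has a barrier of 14.6 kcal/mol in electronic energy above the separate molecules. The path started from a single initial conformer.

Now change the kind of energy. Low modes after Grimme means that each vibration's entropy lies between that of a harmonic oscillator and that of a free rotor, the closer to the rotor the softer the vibration, while zero-point energy and enthalpy stay harmonic. With that treatment, the same saddle point has a barrier of 28.1 kcal/mol in free energy (low modes after Grimme, 298 K, 1 atm) above the isolated molecules. Side by side, on the scale of free energy, the barrier from the separated molecules is 13.5 kcal/mol above its value in electronic energy.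

And the zero? Two partners give you two places to count from: the molecules apart, or the minimum they form with each other. The second zero gives a barrier of 24.6 kcal/mol in electronic energy above the complex of both partners. Set against the earlier figure, the electronic barrier is 10.0 kcal/mol higher from the complex of the two partners than from the separated molecules. In free energy, the second zero gives a barrier of 25.8 kcal/mol in free energy above the partners' complex. The potential was fitted to ωB97M-V/def2-TZVPD.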